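Take the two drawings side by side. The cyanomethyl reaction is `N#Cc1cccc([N:2]=[N+:9]=[N-:8])c1.C/[CH:4]=[CH:3]/CC#N>>C[C@@H:4]1[N:2](c2cccc(C#N)c2)[N:9]=[N:8][C@H:3]1CC#N`, and the trifluoromethoxy reaction is `N#Cc1cccc([N:2]=[N+:9]=[N-:8])c1.C/[CH:4]=[CH:3]/OC(F)(F)F>>C[C@H:4]1[N:2](c2cccc(C#N)c2)[N:9]=[N:8][C@@H:3]1OC(F)(F)F`. The azide `N#Cc1cccc([N:2]=[N+:9]=[N-:8])c1` is common to both: N2 sits on the aryl ring, which carries a cyano group, N9 is the middle nitrogen and N8 is the far end. Each alkene has a methyl group on C4. The difference lies on C3. In `C/[CH:4]=[CH:3]/CC#N` the atom bonded to C3 is a methylene carbon, and the cyano group sits one atom further out. In `C/[CH:4]=[CH:3]/OC(F)(F)F` the atom bonded to C3 is an oxygen, and that oxygen carries the trifluoromethyl group. The one change therefore stands directly on a carbon that gains a new bond. N2-C4 forms and N8-C3 forms, and the product holds a ring of five atoms.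

The forecaster reasoned that the electron-poor aryl ring would make the azide prefer a nucleophilic alkene. It thought the cyanomethyl alkene should behave like a plain internal alkene, with the methylene insulating the cyano group. The forecaster reasoned that the trifluoromethyl group would blunt the donation from the oxygen. It thought the remaining donation would suit C3 bonding to N2. The forecaster judged the orientation drawn here to be mismatched, with C3 going to N8. It argued that the trifluoromethoxy group would also pull down the reactivity of the whole alkene. The forecaster expected the cyanomethyl member to have the lower barrier, and it guessed a size for the gap.

In this text, the level is ωB97M-V/def2-TZVP//B3LYP-D3(BJ)/def2-SVP in the gas phase, the energies are given in electronic energy and a barrier is counted from the separated molecules, unless something else is named. The blind forecast that the cyanomethyl member would have the lower barrier holds: the barrier in electronic energy above the separated molecules at ωB97M-V/def2-TZVP//B3LYP-D3(BJ)/def2-SVP in the gas phase for the trifluoromethoxy member, 22.4 kcal/mol, is higher than that for the cyanomethyl member, 18.1 kcal/mol. On the size of the gap, the blind forecast of 2.0 kcal/mol for the gap by which the cyanomethyl member would lie below the other, both barriers taken in electronic energy above the separated molecules at ωB97M-V/def2-TZVP//B3LYP-D3(BJ)/def2-SVP in the gas phase, came out 2.3 kcal/mol too small. Going from trifluoromethoxy to cyanomethyl on C3, the barrier in electronic energy above the separated molecules at ωB97M-V/def2-TZVP//B3LYP-D3(BJ)/def2-SVP in the gas phase of the cyanomethyl member lies 4.3 kcal/mol below that of the trifluoromethoxy member.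

Now the transition state of each member. For the words used here, by bond order is meant the Wiberg bond order in the IAO basis, at B3LYP-D3(BJ)/def2-SVP. The group sits on C3, and the bond to ask about there is N8-C3; then comes N2-C4, at the other alkene carbon. For these two bonds, the two members are about the same in the mean share of their change in bond order that the two forming bonds have made, the share of its change in bond order that N2-C4 has made, the share of its change in bond order that N8-C3 has made and the synchronicity, all at the transition state. As for the position along the path, the transition state is early in both members.

At the far end of the step the ring stands closed, and the reaction energy in electronic energy between the separate, relaxed molecules of the two sides at ωB97M-V/def2-TZVP//B3LYP-D3(BJ)/def2-SVP in the gas phase for the trifluoromethoxy member, -31.6 kcal/mol, and that for the cyanomethyl member, -32.1 kcal/mol, are about the same. Beside all this stands a second pair of barriers, where the barrier in electronic energy above the separated molecules at B3LYP-D3(BJ)/def2-SVP in the gas phase for the trifluoromethoxy member, 15.7 kcal/mol, is higher than that for the cyanomethyl member, 11.7 kcal/mol.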